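`C1C[C:1](=[CH2:9])[C:8](=[CH2:7])C1.c1coc([CH:5]=[S:3])n1`

One group is changed. On C5 of the thiocarbonyl partner, the oxazol-2-yl member carries a five-membered ring, attached through its carbon between oxygen and nitrogen, as in `S=Cc1ncco1`. The ethyl member carries a chain of two carbons instead, as in `CCC=S`. The other partner in each reaction is the diene `C=C1CCCC1=C`.

Where does this group sit relative to the reacting atoms? The labelled reaction of the oxazol-2-yl member is `C1C[C:1](=[CH2:9])[C:8](=[CH2:7])C1.c1coc([CH:5]=[S:3])n1>>c1coc([C@H:5]2[CH2:9][C:1]3=[C:8](CCC3)[CH2:7][S:3]2)n1`. C9 bonds to C5 and C7 bonds to S3, closing a six-membered ring that holds sulfur. C5-S3 drops to a single bond, C9-C1 and C8-C7 drop to single bonds, and C1-C8 rises to a double bond. The varied group therefore stands directly on an atom that gains a bond.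

What does the swap do to the barrier? Unless something else is named, barriers are counted from the separated molecules and given in electronic energy, in the gas phase, at ωB97M-V/def2-TZVP//B3LYP-D3(BJ)/def2-SVP. For this pair, going from the ethyl member to the oxazol-2-yl member lowers the barrier in electronic energy above the separated molecules at ωB97M-V/def2-TZVP//B3LYP-D3(BJ)/def2-SVP in the gas phase by 4.1 kcal/mol, from 6.7 kcal/mol to 2.6 kcal/mol.

What happens at each transition state? Each is exo, and the reacting atoms form a ring of six atoms. For the bonds, the bond orders are of Wiberg's kind, in the IAO basis, at B3LYP-D3(BJ)/def2-SVP.

The bond that closes on the substituted carbon is the one to ask about next. How far has C9-C5 come? The share of its change in bond order that C9-C5 has made at the transition state of the oxazol-2-yl member, 27%, is smaller than that at the transition state of the ethyl member, 33%.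

The other new bond closes on S3, the neighbour of C5. How far has C7-S3 come? The share of its change in bond order that C7-S3 has made at the transition state of the oxazol-2-yl member, 40%, is larger than that at the transition state of the ethyl member, 31%.

How do the two new bonds of the ethyl structure stand to each other? At the transition state of the ethyl member, C9-C5 and C7-S3 are about equally far along.

How evenly do the bonds change in each member? The synchronicity at the transition state of the oxazol-2-yl member, 0.81, is smaller than that at the transition state of the ethyl member, 0.96.

What of the two new bonds as a pair? The mean share of their change in bond order that the two forming bonds have made at the transition state of the ethyl member, 32%, and that at the transition state of the oxazol-2-yl member, 34%, are about the same, and the transition state is early in both members.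

Where does each step end? The products are `c1coc([C@H:5]2[CH2:9][C:1]3=[C:8](CCC3)[CH2:7][S:3]2)n1` and `CC[C@@H:5]1[CH2:9][C:1]2=[C:8](CCC2)[CH2:7][S:3]1`, each with the group still on C5, now a ring atom beside sulfur. The reaction energy in electronic energy between the separate, relaxed molecules of the two sides at ωB97M-V/def2-TZVP//B3LYP-D3(BJ)/def2-SVP in the gas phase for the ethyl member, -47.3 kcal/mol, and that for the oxazol-2-yl member, -47.0 kcal/mol, are about the same.

One further pair of barriers comes from the level used for the geometries. The barrier in electronic energy above the separated molecules at B3LYP-D3(BJ)/def2-SVP in the gas phase for the oxazol-2-yl member, -2.8 kcal/mol, is lower than that for the ethyl member, -0.2 kcal/mol.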